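`CC(C)C[C@@H]1C[C@@H:3]2[CH:5]=[N:8][C@H:1]1[N:2]=[N:7]2>>CC(C)C[C@@H]1C[CH:3]=[CH:5][N:8]=[CH:1]1.[N:7]#[N:2]`

`CC(C)(C)[C@H]1C[C@H:3]2[CH:5]=[N:8][C@@H:1]1[N:2]=[N:7]2>>CC(C)(C)[C@H]1C[CH:3]=[CH:5][N:8]=[CH:1]1.[N:7]#[N:2]`

Each of the two reactions drawn here, read from left to right, is a retro-Diels-Alder loss of dinitrogen from the bridged adduct of an azine and an alkene or allene.

Same in both the isobutyl member and the tert-butyl member: one bicyclic skeleton, with bridgehead carbons C1 and C3 tied by three bridges of two atoms each. One bridge is N2 and N7, joined by a double bond, with N2 on C1 and N7 on C3. The second is C5 and N8, also doubly bonded, with C5 on C3 and N8 on C1. The third is two saturated carbons: a methylene on C3 and a substituted carbon on C1. Two bonds break, C3-N7 and N2-C1, and none forms as drawn. N7-N2 rises to a triple bond and leaves as dinitrogen. In the remaining ring, C3-C5 rises to a double bond, C1-N8 rises to a double bond, and N8-C5 drops to a single bond. The one change sits on the saturated bridge. The substituted carbon, next to C1, carries an isobutyl group in the isobutyl member, joined through its methylene carbon, and a tert-butyl group in the tert-butyl member, joined through its quaternary carbon. That ring carbon neither gains nor loses a bond. Products in each case: dinitrogen and a six-membered ring holding one nitrogen and the group.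

At 1.0 kcal/mol or less a gap counts as too close to call; every barrier below is an electronic energy in the gas phase; each structure is the one optimised at B3LYP-D3(BJ)/def2-SVP, whatever the level of its energy; either member's barrier starts from the reactant at its lowest located minimum.

At B3LYP-D3(BJ)/def2-SVP, the isobutyl member has a barrier of 8.2 kcal/mol and the tert-butyl member one of 7.5 kcal/mol: 0.7 kcal/mol apart, and so too close to call.

At ωB97M-V/def2-TZVP the barrier is 11.8 kcal/mol for the isobutyl member and 10.7 kcal/mol for the tert-butyl member, a gap of 1.1 kcal/mol with the tert-butyl member as the lower.

The change from B3LYP-D3(BJ)/def2-SVP to ωB97M-V/def2-TZVP moves the isobutyl member's barrier by +3.6 kcal/mol and the tert-butyl member's by +3.2 kcal/mol; the tert-butyl member's barrier less the isobutyl member's makes a gap of -0.7 kcal/mol before the change and of -1.1 kcal/mol after, a move of 0.4 kcal/mol.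

Among 416 counted pairs that 385 reactions of the class form, the same change of level moves a barrier by 3.4 kcal/mol in the median and a pair's gap by 0.2 kcal/mol, sizes without sign; eight of ten gaps move by 0.4 kcal/mol or less; 71 of the pairs have a gap that is called at B3LYP-D3(BJ)/def2-SVP: at ωB97M-V/def2-TZVP the order is kept in 56 of these, turned round in none and too close to call in 15; this pair is one of those counted.

Turning to a further pair of the class, what the gap is at B3LYP-D3(BJ)/def2-SVP serves as the estimate at ωB97M-V/def2-TZVP, and eight of ten stay within 0.4 kcal/mol of that; against a gap's 0.2 kcal/mol, a barrier's own median move is 3.4 kcal/mol: twice as much or more; none of these numbers says how accurate either level is.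

The gap of this pair moves by 0.4 kcal/mol, which lies within the 0.4 kcal/mol that covers eight cases of ten; and an order that cannot be called at B3LYP-D3(BJ)/def2-SVP is called at ωB97M-V/def2-TZVP: the lower barrier is the tert-butyl member's.

How often such an estimate holds was counted on some computed cases of the class; for further cases it may hold less often.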